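Look at the two drawn partners before anything else. In `CC[C:6]#[N+:8][N-:9]C` the carbon end C6 bears an ethyl group and the nitrogen end N9 bears a methyl group, with N8 between them. The other partner, `C=[C:5]=[CH2:1]`, has its central carbon C5 joined to two methylene ends, and C1 is one of them. Which bonds must appear to reach `C=[C:5]1[N:9](C)[N:8]=[C:6](CC)[CH2:1]1`? C6-C1 forms and N9-C5 forms. The product is a five-membered ring, and the untouched methylene end stays outside the ring on C5.

What would you say about the energies from the drawings alone? The forecaster reasoned that this kind of dipole should be a reactive one, and that its two alkyl groups would take something away from that reactivity. It thought that the cumulated partner would react more readily than a simple alkene. The forecaster argued that the alkyl groups would add some cost at the saddle point. For the reaction energy, the forecaster reasoned that two new sigma bonds would replace two pi bonds, and that undoing the cumulated system should release some extra energy.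

Now you need a convention: barriers are counted from the complex of the two partners; unless something else is named they are given in electronic energy, in the gas phase, at ωB97M-V/def2-TZVP//B3LYP-D3(BJ)/def2-SVP. With that fixed, the saddle point stands for an 11.8 kcal/mol barrier in electronic energy above the complex of the two partners at ωB97M-V/def2-TZVP//B3LYP-D3(BJ)/def2-SVP in the gas phase. On the height of the climb, the blind forecast of 12.0 kcal/mol for the barrier in electronic energy above the complex of the two partners at ωB97M-V/def2-TZVP//B3LYP-D3(BJ)/def2-SVP in the gas phase came out 0.2 kcal/mol too high, which counts as a hit. The blind forecast of -62.0 kcal/mol for the reaction energy in electronic energy between the minima at the two ends of the path at ωB97M-V/def2-TZVP//B3LYP-D3(BJ)/def2-SVP in the gas phase came out 21.4 kcal/mol too high.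

Is that one number the barrier? It is one of several, all of the same saddle point. Zero-point energy is the vibrational energy that a molecule keeps even in its lowest vibrational state. Once it is included, you have a 12.4 kcal/mol barrier in electronic energy with zero-point energy above the complex of the two partners at ωB97M-V/def2-TZVP//B3LYP-D3(BJ)/def2-SVP in the gas phase. The next kind is enthalpy, and there the calculation finds an 11.1 kcal/mol barrier in enthalpy above the complex of the two partners at ωB97M-V/def2-TZVP//B3LYP-D3(BJ)/def2-SVP in the gas phase. Then comes a 15.7 kcal/mol barrier in free energy (harmonic, 1 atm) above the complex of the two partners at ωB97M-V/def2-TZVP//B3LYP-D3(BJ)/def2-SVP in the gas phase. With the low modes treated differently, you get a 14.3 kcal/mol barrier in free energy (low modes after Grimme, 1 atm) above the complex of the two partners at ωB97M-V/def2-TZVP//B3LYP-D3(BJ)/def2-SVP in the gas phase. And with the other standard state? You read a 15.7 kcal/mol barrier in free energy (harmonic, 1 M) above the complex of the two partners at ωB97M-V/def2-TZVP//B3LYP-D3(BJ)/def2-SVP in the gas phase.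

Last, keep the geometries and change the level: on the geometries optimised at B3LYP-D3(BJ)/def2-SVP, the saddle point's and those of the minima on both sides, the barrier in electronic energy above the complex of the two partners in the gas phase comes to 9.7 kcal/mol at B3LYP-D3(BJ)/def2-SVP, 11.9 kcal/mol at ωB97X-D/def2-SVP, 13.2 kcal/mol at ωB97X-D/def2-TZVP and 11.8 kcal/mol at ωB97M-V/def2-TZVP. Against the geometry's own level, going from B3LYP-D3(BJ)/def2-SVP to ωB97X-D/def2-SVP//B3LYP-D3(BJ)/def2-SVP, in electronic energy in the gas phase, raises the barrier, counted from the complex of the two partners, by 2.2 kcal/mol. With the other basis set, going from B3LYP-D3(BJ)/def2-SVP to ωB97X-D/def2-TZVP//B3LYP-D3(BJ)/def2-SVP, in electronic energy in the gas phase, raises the barrier, counted from the complex of the two partners, by 3.6 kcal/mol.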